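I start with the bonds in `CCC[C:4]1=[CH:9][CH2:2][S:6](=O)(=O)[C:7]1(C)C>>CCC[C:4]([CH:9]=[CH2:2])=[C:7](C)C.O=[S:6]=O`: C2-S6 has to break, and C7-S6 has to break. Both bonds end at S6. The step drawn here, read from left to right, is a cheletropic loss of sulfur dioxide from a 3-sulfolene to a diene.

I read the ring next. It has five atoms as drawn: C4, C9, C2, S6 and C7. S6 carries two oxygens, C7 carries two methyl groups, and C4 carries the propyl chain. Once S6 leaves with its oxygens, four carbons remain as a chain: C7, C4, C9, C2. The drawn double bond of the ring lies between C4 and C9. Going to the open chain, C9-C4 drops to a single bond. C2-C9 rises to a double bond, and C4-C7 rises to a double bond.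

I work with one set of geometries. The saddle point and the minima on both sides were optimised at B3LYP-D3(BJ)/def2-SVP in gas phase. Every other level here is a single point on those geometries. I have three questions. How high is this saddle point? How far does that barrier differ from level to level? How far does the reaction energy differ?

I need a convention now: unless something else is named, an energy here is an electronic energy at B3LYP-D3(BJ)/def2-SVP in the gas phase and a barrier is counted from the reactant at its lowest located minimum. I begin with the geometry's own level. The calculation gives a barrier of 23.0 kcal/mol above the reactant at its lowest located minimum, in electronic energy at B3LYP-D3(BJ)/def2-SVP in the gas phase. I move to the first single point, which yields a barrier of 34.7 kcal/mol above the reactant at its lowest located minimum, in electronic energy at M06-2X/def2-TZVP//B3LYP-D3(BJ)/def2-SVP in the gas phase. The second single point comes out at a barrier of 34.9 kcal/mol above the reactant at its lowest located minimum, in electronic energy at PBE0-D3(BJ)/def2-TZVP//B3LYP-D3(BJ)/def2-SVP in the gas phase.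

Now I turn to the whole step, from the ring to the two separate products. The geometry's own level yields a reaction energy that comes to 14.3 kcal/mol between the separate, relaxed molecules of the two sides, in electronic energy at B3LYP-D3(BJ)/def2-SVP in the gas phase. The first single point brings a reaction energy that comes to 20.8 kcal/mol between the separate, relaxed molecules of the two sides, in electronic energy at M06-2X/def2-TZVP//B3LYP-D3(BJ)/def2-SVP in the gas phase. The second single point brings a reaction energy that comes to 27.0 kcal/mol between the separate, relaxed molecules of the two sides, in electronic energy at PBE0-D3(BJ)/def2-TZVP//B3LYP-D3(BJ)/def2-SVP in the gas phase.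

Last, I set each single point against the geometry's own level, barrier by barrier. I take the first one. Going from B3LYP-D3(BJ)/def2-SVP to M06-2X/def2-TZVP//B3LYP-D3(BJ)/def2-SVP, in electronic energy in the gas phase, raises the barrier, counted from the reactant at its lowest located minimum, by 11.7 kcal/mol. Then I take the second one. Going from B3LYP-D3(BJ)/def2-SVP to PBE0-D3(BJ)/def2-TZVP//B3LYP-D3(BJ)/def2-SVP, in electronic energy in the gas phase, raises the barrier, counted from the reactant at its lowest located minimum, by 11.9 kcal/mol.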